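The reactant `[H]/[N:3]=[CH:8]/[C:5](C)=[C:7]=C` carries an imine whose nitrogen N3 bears one hydrogen and is doubly bonded to C8. C8 holds a hydrogen and is singly bonded to C5. C5 carries a methyl group and is the inner end of an allene: it is doubly bonded to the central allene carbon C7, which in turn is doubly bonded to a terminal methylene group. N3 and C7 are thus the two ends of a chain of four atoms, N3, C8, C5 and C7. In the product `C=[C:7]1[NH:3][CH:8]=[C:5]1C` these ends are joined, and the drawn molecule is a ring of four atoms with the methylene group left outside it on C7. The drawn structures show what this takes. N3-C7 forms. C8-N3 drops to a single bond, C5-C8 rises to a double bond, and C5-C7 drops to a single bond. The hydrogen stays on N3, the methyl group stays on C5, and the double bond from C7 to the methylene carbon is drawn the same on both sides. At the saddle point the reacting atoms form a ring of four atoms.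

The structures say which bonds change; they give no energy. How high is the barrier of this ring closure, and how does the number depend on the level at which it is evaluated? The saddle point and the minima on both sides of it were optimised at B3LYP-D3(BJ)/def2-SVP, and every other level is a single point on those geometries. As for the convention, what follows is electronic energy at B3LYP-D3(BJ)/def2-SVP in the gas phase wherever nothing else is named, with each barrier counted from the minimum at the reactant end of the path. At the level of the geometries the ring closure has a 34.3 kcal/mol barrier in electronic energy above the minimum at the reactant end of the path at B3LYP-D3(BJ)/def2-SVP in the gas phase. Between the two minima the same calculation finds a reaction energy in electronic energy between the minima at the two ends of the path at B3LYP-D3(BJ)/def2-SVP in the gas phase that comes to 3.8 kcal/mol.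

What is the part of the dispersion term? With that term left out, the step shows a 34.4 kcal/mol barrier in electronic energy above the minimum at the reactant end of the path at B3LYP/def2-SVP//B3LYP-D3(BJ)/def2-SVP in the gas phase, beside a reaction energy in electronic energy between the minima at the two ends of the path at B3LYP/def2-SVP//B3LYP-D3(BJ)/def2-SVP in the gas phase that comes to 3.6 kcal/mol. Put as a shift, at B3LYP-D3(BJ)/def2-SVP, in electronic energy, the D3(BJ) dispersion term moves the barrier, counted from the minimum at the reactant end of the path, by 0.1 kcal/mol, which counts as about the same.

The remaining level has another name in both of its parts. Its single points give a 36.9 kcal/mol barrier in electronic energy above the minimum at the reactant end of the path at M06-2X/def2-TZVP//B3LYP-D3(BJ)/def2-SVP in the gas phase. The matching energy between reactant and product is a reaction energy in electronic energy between the minima at the two ends of the path at M06-2X/def2-TZVP//B3LYP-D3(BJ)/def2-SVP in the gas phase that comes to 3.2 kcal/mol. Against the level of the geometries, in electronic energy in the gas phase, the change from B3LYP-D3(BJ)/def2-SVP to M06-2X/def2-TZVP//B3LYP-D3(BJ)/def2-SVP raises the barrier, counted from the minimum at the reactant end of the path, by 2.6 kcal/mol.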